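`FC(F)(F)[C:2]#[CH:7].CO[B:4](OC)[Cl:3]`

Trust nothing yet that is not drawn. On the left stand two molecules. In the first, two carbons are joined by a triple bond: C2 carries the trifluoromethyl group, and C7 carries one hydrogen. In the second, B4 carries two methoxy groups and the chlorine Cl3. The reaction as drawn is `FC(F)(F)[C:2]#[CH:7].CO[B:4](OC)[Cl:3]>>CO[B:4](OC)/[CH:7]=[C:2](/C(F)(F)F)[Cl:3]`.

The step drawn here, read from left to right, is a haloboration of an alkyne, boron and the halogen adding to one side over four centres.

Now check the right side against the left. B4 stands on C7 and Cl3 stands on C2, and C7 and C2 are drawn joined by a double bond. The two methoxy groups stay on B4, the trifluoromethyl group stays on C2, and the hydrogen stays on C7. Count what that demands: two bonds form, C7-B4 and C2-Cl3, and one bond breaks, B4-Cl3. Cl3 changes its place from B4 to C2, and B4 takes up C7.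

A drawing of the two ends gives no height and no place for the saddle point between them. Those are the matters to press, one at a time, and each answer has to come from the calculation. The terms come ahead of any number. Unless something else is named, an energy here is an electronic energy at B3LYP-D3(BJ)/def2-SVP in the gas phase and a barrier is counted from the complex of the two partners. Bond orders are Wiberg bond orders in the IAO basis and charges are IAO charges.

Where, then, does the saddle point stand? The transition state lies at 37% of the stretch of the path in which the bonds change. And how high is it? The calculation finds a barrier of 37.6 kcal/mol in electronic energy above the complex of the two partners at B3LYP-D3(BJ)/def2-SVP in the gas phase. Next to it stands a barrier of 40.7 kcal/mol in electronic energy above the complex of the two partners at ωB97M-V/def2-TZVP//B3LYP-D3(BJ)/def2-SVP in the gas phase.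

Is one percentage enough to place the transition state? Early or late is judged here by the bond orders: on average the three forming and breaking bonds have come 38% of their way at the transition state (early under 40%, late over 60%), which makes it early; the place on the way, in per cent of the stretch, is a second measure. The path runs in one stage.

Now to Cl3, the atom that has to change partners. Is it still bound to B4 at the next point worth checking, and how firmly does C2 hold it there? 49% of the way along the stretch of the path in which the bonds change, the electronic energy at B3LYP-D3(BJ)/def2-SVP in the gas phase lies 33.6 kcal/mol above the complex of the two partners; C7-B4 measures 1.69 Å (bond order 0.67), C2-Cl3 measures 2.32 Å (0.48), B4-Cl3 measures 2.16 Å (0.47).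

Does anything remain of B4-Cl3 towards the close of the stretch, and what has become of C2-Cl3? 99% of the way along that stretch, the energy lies at -4.0 kcal/mol; C7-B4 measures 1.60 Å (bond order 0.89), C2-Cl3 measures 1.79 Å (0.97), B4-Cl3 measures 2.60 Å (0.09).

From the point at 99% of that stretch the energy has 12.9 kcal/mol yet to fall to the minimum at the product end of the path. The step as a whole has a reaction energy that comes to -16.9 kcal/mol in electronic energy between the minima at the two ends of the path at B3LYP-D3(BJ)/def2-SVP in the gas phase.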